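`COC(=O)Cc1ccc[n:5]c1.C[C:9](=[O:2])[O:4][OH:1]`

On the left of the arrow N5 stands between two ring carbons, each bearing one hydrogen, while O1 stands between O4 and H1 in a peroxy unit, and O4 is joined to the carbonyl carbon C9: `COC(=O)Cc1ccc[n:5]c1.C[C:9](=[O:2])[O:4][OH:1]>>COC(=O)Cc1ccc[n+:5]([O-:1])c1.C[C:9]([OH:2])=[O:4]`. As drawn, from left to right, this step is an oxidation of a pyridine at nitrogen to its N-oxide by a peracid. One reactant is a methyl ester whose methylene group links the ester carbonyl carbon to a six-membered pyridine ring. That methylene group stands on the ring carbon next to one of the two neighbours of N5. The other reactant is peracetic acid, in which a methyl group sits on C9, O2 is the carbonyl oxygen double-bonded to C9, and O4 carries the peroxy link to O1. On the right stand the pyridine N-oxide and acetic acid. In the N-oxide, N5 is bonded to its two ring carbons and to O1; N5 carries a formal positive charge and O1 a formal negative charge, and O1 has no bond to any other atom. Two bonds form, N5-O1 and H1-O2, and two break, O1-H1 and O1-O4. O1 passes from O4 to N5, and H1 passes from O1 to O2. In the acid, O2 bears the former H1 and C9-O2 drops to a single bond, while O4, parted from O1, is the carbonyl oxygen: O4-C9 rises to a double bond. The geometries come from B3LYP-D3(BJ)/def2-SVP and stay the same at both levels; each reaction energy is taken between the separate, relaxed molecules of the two sides; electronic energies in the gas phase are used throughout. From B3LYP-D3(BJ)/def2-SVP to B3LYP-D3(BJ)/def2-TZVP this step's reaction energy goes from -25.5 kcal/mol to -24.9 kcal/mol: the reaction energy shifts by +0.6 kcal/mol. For this class (58 counted steps), the median shift is +1.0 kcal/mol, with eight of ten between +0.8 kcal/mol and +1.5 kcal/mol; this step is among those counted and lies under that span. As to a further step of the class, its reaction energy at B3LYP-D3(BJ)/def2-SVP plus 1.0 kcal/mol stands for the one at B3LYP-D3(BJ)/def2-TZVP, allowing 0.5 kcal/mol (how far that span reaches from its median); the margin is on the shift between the two levels alone, not on how accurate either level is. This step by the rule: -25.5 kcal/mol plus 1.0 kcal/mol comes to -24.5 kcal/mol; the value computed at B3LYP-D3(BJ)/def2-TZVP is -24.9 kcal/mol, 0.4 kcal/mol away, inside the margin; if the 1.0 kcal/mol is left out, the gap comes to 0.6 kcal/mol; since the margin is the span's longer side, a step beyond the end nearer the median can still lie inside it.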